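`O=C1CC[N+:1](=[CH2:7])[N-:4]1.CCOC(=O)[C:3]#[CH:5]`

Which bonds have to be made between C7, C3, N4 and C5, and which have to give way, in `O=C1CC[N+:1](=[CH2:7])[N-:4]1.CCOC(=O)[C:3]#[CH:5]>>CCOC(=O)[C:3]1=[CH:5][N:4]2C(=O)CC[N:1]2[CH2:7]1`? The step drawn here, read from left to right, is a 1,3-dipolar cycloaddition of an azomethine imine to an alkyne. Two bonds form: C7-C3 and N4-C5. C7-N1 drops to a single bond, and C3-C5 drops to a double bond. The dipole, `[CH2:7]=[N+:1]1CCC(=O)[N-:4]1`, is built on a five-membered ring of two adjacent nitrogens, a carbonyl carbon and two methylene carbons. In that molecule N4 carries the formal negative charge and is bonded to the carbonyl carbon, while N1 carries the formal positive charge, is bonded to a ring methylene carbon, and holds C7 outside the ring as a methylene end. The alkyne, `[CH:5]#[C:3]C(=O)OCC`, is terminal: C5 carries a hydrogen, and C3 carries an ethyl ester group. The product, `CCOC(=O)[C:3]1=[CH:5][N:4]2C(=O)CC[N:1]2[CH2:7]1`, has two five-membered rings that share both nitrogens, and neither nitrogen carries a formal charge there. The new ring runs N1, C7, C3, C5, N4. In it C7 is a methylene carbon between N1 and C3, C5 carries N4 and its hydrogen, and C3 carries C7 and the ester group. The energies are electronic, in the gas phase; both levels are run on one set of geometries, from B3LYP-D3(BJ)/def2-SVP; each reaction energy is taken between the separate, relaxed molecules of the two sides. At B3LYP-D3(BJ)/def2-SVP this step's reaction energy is -70.6 kcal/mol; at ωB97M-V/def2-TZVP it is -67.6 kcal/mol, a shift of +3.0 kcal/mol. Within the class, over 137 counted steps, the shift has its median at +1.7 kcal/mol; +0.7 kcal/mol to +2.8 kcal/mol holds eight of ten; this step is among those counted and lies over that span. With a further step of this class in hand, the reaction energy at ωB97M-V/def2-TZVP is estimated as the one at B3LYP-D3(BJ)/def2-SVP plus 1.7 kcal/mol, allowing 1.1 kcal/mol, that span's farthest reach from its median; the margin tells how well the one level can stand in for the other in this class, not how accurate either is. Applied to this step, the rule turns -70.6 kcal/mol into -68.9 kcal/mol (plus 1.7 kcal/mol), where ωB97M-V/def2-TZVP gives -67.6 kcal/mol, 1.3 kcal/mol away, outside the margin.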